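`C=C/[CH:2]=[N+:1](/C)[O-:8].FC(F)(F)[C:7]#[CH:3]>>C=C[C@H:2]1[N:1](C)[O:8][CH:3]=[C:7]1C(F)(F)F`

`CC/[CH:2]=[N+:1](/C)[O-:8].FC(F)(F)[C:7]#[CH:3]>>CC[C@@H:2]1[N:1](C)[O:8][CH:3]=[C:7]1C(F)(F)F`

One class holds both reactions shown: taken from left to right as drawn, either one is a 1,3-dipolar cycloaddition of a nitrone to an alkyne.

The single change between the two structures is the group on C2: the vinyl member carries a vinyl group there, the ethyl member an ethyl group. In each member the left-hand side holds two separate molecules. One is a nitrone, in which C2 is double-bonded to N1, N1 bears a methyl group and a positive formal charge, and O8, bound to N1, bears a negative formal charge. The other is an alkyne, with a triple bond C7-C3, a trifluoromethyl group on C7 and a hydrogen on C3. The right-hand side holds one molecule with a ring of five atoms, running N1, C2, C7, C3, O8. In both reactions two bonds form: C2-C7 and O8-C3 are new on the right. C2-N1 drops to a single bond, and C7-C3, triple on the left, stands as a double bond in the ring. The two formal charges are gone. The varied group sits on C2 on both sides, directly on an atom whose bonds change: on the left on the carbon double-bonded to N1, on the right on the ring carbon between N1 and C7.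

Which member has the lower, that is the more negative, reaction energy is said only for differences above 1.0 kcal/mol; reactants and products keep the structures optimised at B3LYP-D3(BJ)/def2-SVP, at whichever level their energy is computed; both reaction energies are defined alike: the difference between the separate, relaxed molecules of the two sides, with the left-hand side subtracted; gas phase and electronic energy are common to the four reaction energies. The vinyl member's reaction energy at M06-2X/def2-TZVP amounts to -50.4 kcal/mol, the ethyl member's to -55.4 kcal/mol; the ethyl member's reaction energy is the lower of the two, by 5.0 kcal/mol. The vinyl member has a reaction energy of -53.4 kcal/mol at ωB97M-V/def2-TZVP, the ethyl member one of -57.9 kcal/mol: the ethyl member is lower in reaction energy by 4.5 kcal/mol. The difference, the ethyl member's reaction energy less the vinyl member's, is itself a reaction energy: that of a formal exchange, the ethyl member's reaction run forwards and the vinyl member's run backwards. Putting ωB97M-V/def2-TZVP in place of M06-2X/def2-TZVP shifts the vinyl member's reaction energy by -3.0 kcal/mol and the ethyl member's by -2.5 kcal/mol; the difference was -5.0 kcal/mol and becomes -4.5 kcal/mol: a change of 0.5 kcal/mol. Within the class (293 counted pairs from 297 reactions), the median sizes are 2.7 kcal/mol for the shift of a reaction energy and 0.3 kcal/mol for the change of a difference; in eight pairs out of ten the change stays at 0.6 kcal/mol or less; of 196 pairs with a lower member at M06-2X/def2-TZVP, that member is still the lower at ωB97M-V/def2-TZVP in 183, the other one in none, and the call is too close in 13; this pair is part of that count. On a further pair from this class, the difference at M06-2X/def2-TZVP serves as the estimate at ωB97M-V/def2-TZVP, to within 0.6 kcal/mol eight times out of ten; the lower member stays the lower in 183 of 196 pairs that can be ranked; one reaction energy alone shifts by 2.7 kcal/mol in the median, at least double the 0.3 kcal/mol of a difference; the 0.6 kcal/mol reflects how the differences scatter, not how accurate either level is. This pair's own difference changes by 0.5 kcal/mol between the two settings, within the rule's 0.6 kcal/mol; the ranking is the same both times: the ethyl member lies lower at M06-2X/def2-TZVP and at ωB97M-V/def2-TZVP.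

How often such an estimate holds was counted on some computed cases of the class; for further cases it may hold less often.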